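Both sides of this step are one and the same molecule, every bond in place, and the only thing left to change is how its two ring systems face each other. Here it is: `[c:10]12c(c(O)c(CCCC)[c:3]([n:4]1-[c:2]1[cH:1]ccc[c:9]1S[CH3:8])=[O:7])ccc[n:6]2`. OrbMol v2 (a neural network potential) gave the geometries and energies. The moving part is N4-C2, the single bond joining a ring nitrogen of the fused bicyclic core to a benzene ring. The step is the passage of two joined aromatic rings through a common plane. The butyl chain sits on the ring carbon next to C3, with the hydroxy group on the carbon after it, and both ride along as passengers on the core. Around N4-C2, C10 belongs to a fused ring, C3 bears a carbonyl oxygen, C9 bears a sulfur substituent and C1 bears a hydrogen. A few further labels are worth learning now: N6 is the ring nitrogen bonded to C10, H1 is the hydrogen on C1, O7 is the oxygen on C3, and H8 is one of the hydrogens on the methyl group attached to sulfur.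

The drawing leaves plenty open. Which edge of the core passes which edge of the benzene ring on the way over? How far does the twist travel between the three points? How tight do the contacts get on each side, and does the angle at N4 open up to make room? Does the bond at the centre of the motion stretch at all? What does the crossing cost, and does the end lie level with the start?

Shape first, then. At the top of the barrier C10 faces C1 and C3 faces C9. At the top of the barrier the twist about N4-C2 comes to 11°; it is about 90° in the starting form and about 85° in the final form. The torsion angle C10-N4-C2-C9 measures 177° at the top of the barrier. Now the contacts, one on each edge. At the top of the barrier, where C10 meets C1, N6···H1 is down to 2.21 Å. Where C3 passes C9, O7···H8 closes to 2.37 Å at the top of the barrier. Next, the opening at nitrogen. The angle C3-N4-C2 reads 126° at the top of the barrier, against 117° in the starting form and 117° in the final form. One last geometric check: N4-C2 is 1.44 Å at all three points.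

On to the energies. Numbers mean gas-phase electronic energy, measured from the starting minimum, save where noted. The path crosses a saddle point 32.3 kcal/mol above the start in electronic energy. The barrier belongs to one starting conformer. With thermal terms added, the figure to note is 32.7 kcal/mol as the free energy of activation at 298 K (Grimme's treatment of low modes). Its partner from the far side is 30.7 kcal/mol in electronic energy for the reverse step. The step ends 1.6 kcal/mol above its start in electronic energy. In free energy at 298 K the end lies at 1.1 kcal/mol against the start. The potential was fitted to ωB97M-V/def2-TZVPD. Back to the drawing for a moment: the turn about N4-C2 can run either way round. Only this passage was computed, not the one that brings C10 past C9.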